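Which way round does this azide add to this alkyne, and how high is the barrier each way?

Let us begin with what the two paths share. Both start from the same pair of molecules, `CC[N:5]=[N+:7]=[N-:2]` and `C1COC(C[C:4]#[CH:9])O1`. Look at the azide: its chain of three nitrogens runs N5, N7, N2, with the ethyl group on N5 and nothing further on N2. Now look at the alkyne: a triple bond joins C4 and C9. C4 carries the side chain that ends in a five-membered ring of three carbons and two oxygens, and C9 carries a hydrogen. Each path ties the two ends of the nitrogen chain to the two alkyne carbons, and at the transition state the reacting atoms form a ring of five atoms.

The fork lies in which end of the azide goes to which carbon. The substituted carbon at terminal nitrogen path is drawn as `CC[N:5]=[N+:7]=[N-:2].C1COC(C[C:4]#[CH:9])O1>>CC[n:5]1[n:7][n:2][c:4](CC2OCCO2)[cH:9]1`. There N5-C9 forms and N2-C4 forms, and the product is `CCn1cc(CC2OCCO2)nn1`. The substituted carbon at substituted nitrogen path is drawn as `CC[N:5]=[N+:7]=[N-:2].C1COC(C[C:4]#[CH:9])O1>>CC[n:5]1[n:7][n:2][cH:9][c:4]1CC1OCCO1`. There N5-C4 forms and N2-C9 forms, and the product is `CC[n:5]1[n:7][n:2][cH:9][c:4]1CC1OCCO1`. Read the two products carefully: in one, the ring carbon with the side chain is bonded to N2, and in the other it is bonded to N5, the nitrogen with the ethyl group.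

Three questions are open now. What do the two transition states look like? How high is each barrier? And what sets the two transition states apart?

Start with the geometry. The optimised structure on one side shows N5-C9 at 2.18 Å and N2-C4 at 2.21 Å at the transition state of the substituted carbon at terminal nitrogen path. The rival structure shows N5-C4 at 2.24 Å and N2-C9 at 2.14 Å at the transition state of the substituted carbon at substituted nitrogen path.

Now for the energies. The setting, unless another is named: electronic energy, ωB97M-V/def2-TZVP//B3LYP-D3(BJ)/def2-SVP, the gas phase; a barrier is measured from the separated molecules. On the height of the two barriers, going from the substituted carbon at terminal nitrogen path to the substituted carbon at substituted nitrogen path lowers the barrier in electronic energy above the separated molecules at ωB97M-V/def2-TZVP//B3LYP-D3(BJ)/def2-SVP in the gas phase by 1.5 kcal/mol, from 20.0 kcal/mol to 18.5 kcal/mol. That gives us the verdict of the calculation: the substituted carbon at substituted nitrogen path is favoured over the substituted carbon at terminal nitrogen path, of the paths computed.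

Let us take the two transition states apart, one question at a time. Before we talk about progress and charge, a word on terms: by bond order is meant the Wiberg bond order in the IAO basis, by charge the IAO charge, at B3LYP-D3(BJ)/def2-SVP. Are the two new bonds matched on the terminal nitrogen path? N5-C9 and N2-C4 are about equally far along at the transition state of the substituted carbon at terminal nitrogen path. Turning to the other path, N2-C9 at the transition state of the substituted carbon at substituted nitrogen path, 2.14 Å, is shorter than N5-C4, 2.24 Å. Where does each transition state stand along its path? The transition state is early in both paths.

What about the charges on the reacting atoms? For the two ends of the nitrogen chain, the two paths are about the same in the charge on N5 and the charge on N2, all at the transition state. For the alkyne carbons, we read the atoms one by one. One structure carries C9 with a charge of -0.21 e at the transition state of the substituted carbon at terminal nitrogen path and C4 with a charge of -0.04 e. Its rival carries C9 with a charge of -0.23 e at the transition state of the substituted carbon at substituted nitrogen path and C4 with a charge of 0.00 e.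

Now compare the two ends of the reaction, starting materials and products. Here the reaction energy in electronic energy between the separate, relaxed molecules of the two sides at ωB97M-V/def2-TZVP//B3LYP-D3(BJ)/def2-SVP in the gas phase on the substituted carbon at terminal nitrogen path, -76.7 kcal/mol, is higher than that on the substituted carbon at substituted nitrogen path, -78.3 kcal/mol. Beside the barriers we began with stands a second pair of barriers: the barrier in electronic energy above the separated molecules at B3LYP-D3(BJ)/def2-SVP in the gas phase on the substituted carbon at terminal nitrogen path, 14.7 kcal/mol, is higher than that on the substituted carbon at substituted nitrogen path, 11.5 kcal/mol.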